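In `Br[C:3]#[N+:7][O-:4]` a bromine sits on C3, and O4 stands at the far end of the chain through N7. In `C/[CH:6]=[CH:2]/C` the alkene carbons C6 and C2 each carry a methyl group. The methylsulfonyl member carries a methylsulfonyl group on C6 in place of that methyl group, as in `CS(=O)(=O)/[CH:6]=[CH:2]/C`, while C2 keeps its methyl group.

The methyl member is drawn as `Br[C:3]#[N+:7][O-:4].C/[CH:6]=[CH:2]/C>>C[C@@H:6]1[C:3](Br)=[N:7][O:4][C@H:2]1C`. C3-C6 forms and O4-C2 forms, so a ring of five atoms closes. C6-C2 drops to a single bond, and C3-N7 drops from a triple to a double bond. The varied group therefore sits directly on an atom that gains a bond, and C2 stands next to it.

What should this swap do? The forecaster reasoned that the methyl alkene would react through its filled orbital donating into the other partner. The forecaster reasoned that the methylsulfonyl group would make C6 strongly electron poor, which is probably mistaken, as such a group makes the far alkene carbon, C2, the electron poor one. It reasoned that the empty orbital of that alkene would take control, with the filled orbital of the other partner donating into it. It reasoned that the bromine would make that partner electron poor and blunt the switch, yet acceptor alkenes should still be excellent partners. The forecaster expected the methylsulfonyl member to have the lower barrier and guessed a size for the gap.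

What follows is electronic energy at ωB97M-V/def2-TZVP on geometries from B3LYP-D3(BJ)/def2-SVP in the gas phase, with each barrier counted from the separated molecules, wherever nothing else is named. On the order of the two members, the blind forecast that the methylsulfonyl member would have the lower barrier holds: the barrier in electronic energy above the separated molecules at ωB97M-V/def2-TZVP//B3LYP-D3(BJ)/def2-SVP in the gas phase for the methyl member, 10.9 kcal/mol, is higher than that for the methylsulfonyl member, 8.6 kcal/mol. The blind forecast of 3.0 kcal/mol for the gap by which the methylsulfonyl member would lie below the other, both barriers taken in electronic energy above the separated molecules at ωB97M-V/def2-TZVP//B3LYP-D3(BJ)/def2-SVP in the gas phase, came out 0.7 kcal/mol too large, which counts as a hit.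

What separates the two barriers? In the calculation, the barrier in electronic energy above the separated molecules at ωB97M-V/def2-TZVP//B3LYP-D3(BJ)/def2-SVP in the gas phase of the methylsulfonyl member lies 2.3 kcal/mol below that of the methyl member.

What happens at each transition state, bond by bond? Bond orders are Wiberg bond orders in the IAO basis and charges are IAO charges, at B3LYP-D3(BJ)/def2-SVP. The transition state is early in both members.

The varied group stands on C6, and the new bond at that carbon is C3-C6. C3-C6 at the transition state of the methyl member, 2.27 Å, and that bond at the transition state of the methylsulfonyl member, 2.29 Å, are about the same.

The other new bond closes at C2, the neighbour of the varied carbon. O4-C2 at the transition state of the methylsulfonyl member, 2.23 Å, is shorter than that bond at the transition state of the methyl member, 2.46 Å. C3-C6 and O4-C2 are about equally far along at the transition state of the methylsulfonyl member.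

What charge sits on the reacting atoms, beginning at the carbon that bears the group? The charge on C6 at the transition state of the methylsulfonyl member, -0.41 e, is more negative than that at the transition state of the methyl member, -0.13 e. The charge on C2 at the transition state of the methyl member, -0.09 e, is more negative than that at the transition state of the methylsulfonyl member, -0.06 e. On the partner with the bromine, the charge on C3 at the transition state of the methylsulfonyl member, -0.11 e, is more positive than that at the transition state of the methyl member, -0.14 e, and the charge on O4 at the transition state of the methylsulfonyl member, -0.29 e, is more positive than that at the transition state of the methyl member, -0.32 e.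

Where does the step end? The reaction energy in electronic energy between the separate, relaxed molecules of the two sides at ωB97M-V/def2-TZVP//B3LYP-D3(BJ)/def2-SVP in the gas phase for the methyl member, -59.5 kcal/mol, is lower than that for the methylsulfonyl member, -57.2 kcal/mol.

Does the barrier go along with the O4-C2 distance at the transition state in this pair?

In this pair the lower barrier in electronic energy above the separated molecules at ωB97M-V/def2-TZVP//B3LYP-D3(BJ)/def2-SVP in the gas phase goes with the shorter O4-C2 distance at the transition state.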